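Begin at the reactant end of the path, before any bond has started to change, and look at the step as drawn: `COc1cccc([C:2]2=[CH:6][C@@H:1]3O[C@H:9]2[CH:3]=[CH:4]3)c1>>COc1cccc([C:2]#[CH:6])c1.o1[cH:1][cH:4][cH:3][cH:9]1`. As drawn, from left to right, this step is a retro-Diels-Alder loss of an alkyne from a 7-oxanorbornadiene to a furan.

What do you have on the left? One bicyclic molecule. Walk round its six-membered carbon ring and you pass C1, C6, C2, C9, C3 and C4, in that order, and then you are back at C1. A single oxygen bridges that ring from C1 to C9, which makes C1 and C9 the two bridgeheads. Two carbon bridges run between them: on one side C6 and C2, joined by a double bond, and on the other side C4 and C3, joined by a double bond as well.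

And on the right? Two separate molecules. One is the alkyne, with C2 and C6 joined by a triple bond. The other is furan, a five-membered ring of the oxygen with C1, C4, C3 and C9.

Which bonds have to go? C1-C6 breaks, and C9-C2 breaks. These two bonds tie the bridge of C2 and C6 to the bridgeheads, and with them gone the alkyne is free. No bond forms between atoms that were apart at the start; everything else is a change of order. Written with alternating bonds, the furan shows it: C1-C4 rises to a double bond, C3-C9 rises to a double bond, and C4-C3 drops to a single bond. In the departing fragment, C2-C6 rises to a triple bond.

What sits on the reacting atoms? C2 carries an aryl ring, a benzene ring with a methoxy group meta to the point of attachment, and that ring stays on C2 throughout. C6 bears one hydrogen. The two breaking bonds therefore differ as drawn: C9-C2 ends at the carbon with the aryl ring, C1-C6 at the carbon with the hydrogen. C1 and C9 each bear one hydrogen and the oxygen, and C3 and C4 each bear one hydrogen, so the furan comes away with no substituent at all.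

At B3LYP-D3(BJ)/def2-SVP in the gas phase: electronic energies, counted from the minimum at the reactant end of the path; a bond's progress is the share made of its change in Wiberg bond order between the path's two ends. This step's barrier is 35.3 kcal/mol and its reaction energy +4.9 kcal/mol. The saddle point in numbers: C1-C6 1.95 Å (bond order 0.51) and C9-C2 2.36 Å (bond order 0.29). There the two breaking bonds have come 59% of their way on the mean; in its class, 90 steps computed alike, the median is 60% and eight of ten lie between 59% and 62%: this step lies at the lower edge of that span, within a point of its end. Of these steps the half with a reaction energy of +11.2 kcal/mol or under has its saddle points at a median of 60%, the other half at 61%: within a point of each other: in this class the two halves do not part; this step is of the less uphill half. Its class beside two others computed alike, in the order of their median reaction energies; each gives that median and the median of how far the bonds have come at the saddle points: a 1,3-dipolar cycloaddition of a diazo compound to an alkyne, 233 steps: -44.0 kcal/mol, 27%; a transfer of two hydrogens from formic acid to an imine, drawn as one step, 37 steps: -17.3 kcal/mol, 50%; this step's class, 90 steps: +11.2 kcal/mol, 60%. On a next step of this step's class allow for 2 points to either side of the class's median: eight of ten or more of its steps lie within that.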